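Which bonds change in the step `C[C:9](=[O:8])[C:4](c1ncco1)=[C:7](C)[CH3:5]>>C/[C:9]([OH:8])=[C:4](\c1ncco1)[C:7](C)=[CH2:5]`, and how high is its barrier? H5-O8 has to be made and H5-C5 has to be broken. The step drawn here, read from left to right, is a [1,5] sigmatropic shift of hydrogen from a methyl group, cis to the carbonyl group, to the oxygen of an enone or enal, giving a dienol. The reactant is an alkene with four carbon substituents on its double bond between C4 and C7. C4 carries an acetyl group, with C9 as its carbonyl carbon and O8 as its oxygen, and a five-membered ring holding one nitrogen and one oxygen, attached through the ring carbon that lies between those two atoms. C7 carries two methyl groups, and C5, the one that holds H5, is among them. C9 bears a methyl group of its own. In the product, O8 bears the former H5 as a hydroxyl group and C5 is a terminal methylene carbon. C5-C7 rises to a double bond and C4-C9 rises to a double bond. C7-C4 drops to a single bond and C9-O8 drops to a single bond. As drawn, O8 and C7 stand on one side of the new double bond at C4 and C9, with the methyl group of C9 and the ring on the other. In this class one molecule passes through the saddle point; its barriers here are measured from the reactant at its lowest located minimum, at B3LYP-D3(BJ)/def2-SVP, gas phase, on that level's own geometries and harmonic frequencies. At absolute zero the vibrations still hold energy, the zero-point energy; its change up to the saddle point corrects the electronic barrier. On this step a correction of -2.5 kcal/mol links the electronic barrier, 24.0 kcal/mol, to the barrier with zero-point energy, 21.5 kcal/mol. With 225 of the class's steps counted the median correction is -2.6 kcal/mol; four in five range from -2.8 kcal/mol to -2.5 kcal/mol; the step told here lies at the upper end of that range. With 2.6 kcal/mol taken off, the electronic barrier met the barrier with zero-point energy within 0.2 kcal/mol in at least four of five counted steps; the same serves for a further step of the class. Here: 24.0 kcal/mol less 2.6 kcal/mol leaves 21.4 kcal/mol, against 21.5 kcal/mol computed: 0.1 kcal/mol apart, inside the margin.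

How often such an estimate holds was counted on some computed cases of the class; for further cases it may hold less often.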